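In `C/[CH:7]=[CH:5]\N`, C5 carries an amino group and C7 carries a methyl group, and the two carbons are joined by a double bond. In `C[NH:4][CH2:2]O`, C2 carries a hydroxyl group and is bonded to N4, which bears a methyl group. The reaction as drawn is `C/[CH:7]=[CH:5]\N.C[NH:4][CH2:2]O>>C[CH:7]([CH:5](N)[NH:4]C)[CH2:2]O`. The new bonds C2-C7 and N4-C5 form, C2-N4 breaks, and C5-C7 drops to a single bond. The reacting atoms make a ring of four atoms at the transition state.

The forecaster judged that all these bonds changing at once would be awkward in so small a ring. It reasoned that the hydroxyl group on C2 should ease the stretching of C2-N4. The forecaster reasoned that the amino group on C5 would make C7 the nucleophilic end. It expected C7 to attack C2 as the methylamino group left. It expected N4 to close onto C5 only then, so C2-C7 would change before N4-C5. Such a path would run in two stages. The forecaster thought the price of the barrier would lie in breaking a carbon-nitrogen bond and in separating charge, and it expected the hydroxyl and amino groups to offset only part of that price. It expected the transition state to be central.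

The level is B3LYP-D3(BJ)/def2-SVP in the gas phase and the energies are given in electronic energy, unless something else is named; a barrier is counted from the complex of the two partners. The bond orders are of Wiberg's kind, in the IAO basis and the charges are IAO charges. Where do C2, C7, N4 and C5 stand near the reactant end of the stretch? At 1% of the stretch of the path in which the bonds change the electronic energy at B3LYP-D3(BJ)/def2-SVP in the gas phase is 36.6 kcal/mol above the complex of the two partners, with C2-C7 at 2.81 Å (bond order 0.01), N4-C5 at 2.13 Å (0.13), C2-N4 at 1.44 Å (1.00).

Which of the two new bonds changes first, C2-C7 or N4-C5? The blind forecast that C2-C7 would change before N4-C5 along the path does not hold: along the path N4-C5 changes before C2-C7. N4-C5 is half changed at 21% of the stretch of the path in which the bonds change, and C2-C7 is half changed at 62% of that stretch. C2-N4 is half changed at 53% of that stretch, and along the path C2-N4 lags behind N4-C5.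

How many stages does the path have? The blind forecast that the path would run in two stages does not hold: the path has a single stage.

Where on the path does the transition state lie? The transition state comes at 56% of the stretch of the path in which the bonds change. The blind forecast that the transition state would be central does not hold: judged by how far the bond changes have come at the transition state, 63% on average (under 40% early, over 60% late), the transition state is late; the per cent of the stretch says where it lies on the way, which is another measure. The bond to compare there is N4-C5. At the transition state, N4-C5 is further along than C2-C7, and N4-C5 is further along than C2-N4 at the transition state.

How high is the climb? The calculation arrives at a barrier in electronic energy above the complex of the two partners at ωB97M-V/def2-TZVP//B3LYP-D3(BJ)/def2-SVP in the gas phase that comes to 93.1 kcal/mol. Beside it stands a barrier in electronic energy above the complex of the two partners at B3LYP-D3(BJ)/def2-SVP in the gas phase that comes to 89.2 kcal/mol. The blind forecast of 31.0 kcal/mol for the barrier in electronic energy above the complex of the two partners at B3LYP-D3(BJ)/def2-SVP in the gas phase lies 58.2 kcal/mol under the calculated value.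

What do the three bonds look like at the saddle point? At 56% of the stretch of the path in which the bonds change the electronic energy at B3LYP-D3(BJ)/def2-SVP in the gas phase is 89.2 kcal/mol above the complex of the two partners, with C2-C7 at 2.50 Å (bond order 0.39), N4-C5 at 1.51 Å (0.88), C2-N4 at 2.00 Å (0.44). At 56% of that stretch the path is not yet at its end: the energy there lies 106.2 kcal/mol above the minimum at the product end of the path. The calculation finds a reaction energy of -17.0 kcal/mol in electronic energy between the minima at the two ends of the path at B3LYP-D3(BJ)/def2-SVP in the gas phase.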